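`Br[C:8]#[N+:3][O-:1].C[C:4](c1ccc(C(F)(F)F)cc1)=[CH2:7]`

Note to self: one saddle point, several levels. C8-C4 and O1-C7 are the two new bonds to make in `Br[C:8]#[N+:3][O-:1].C[C:4](c1ccc(C(F)(F)F)cc1)=[CH2:7]>>C[C@:4]1(c2ccc(C(F)(F)F)cc2)[C:8](Br)=[N:3][O:1][CH2:7]1`. C4-C7 drops to a single bond. C8-N3 is drawn triple in `[O-:1][N+:3]#[C:8]Br` and double in `C[C@@:4]1(c2ccc(C(F)(F)F)cc2)[CH2:7][O:1][N:3]=[C:8]1Br`, and O1 ends up in the ring, bonded to N3 and C7. Reading around the product ring gives C4, C8, N3, O1 and C7, five atoms, with bromine on C8, and with C4 carrying the methyl group and the aryl ring with its trifluoromethyl group.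

As drawn, from left to right, this step is a 1,3-dipolar cycloaddition of a nitrile oxide to an alkene.

C7 is the methylene end of `[CH2:7]=[C:4](C)c1ccc(C(F)(F)F)cc1`, and it takes O1. C4 is the substituted end, and it takes C8.

The geometries come from B3LYP-D3(BJ)/def2-SVP: the saddle point and the minima on both sides were optimised there, and at the saddle point the reacting atoms form a ring of five atoms. Every other level in these notes is a single point on those geometries. Open questions for me: how high does the saddle point stand above the separated molecules, how much energy does the step give off, and how far do those two numbers differ from level to level?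

The setting, unless another is named: electronic energy, B3LYP-D3(BJ)/def2-SVP, the gas phase, with a barrier measured from the separated molecules.

The climb to the saddle point comes to a barrier of 5.7 kcal/mol at B3LYP-D3(BJ)/def2-SVP in the gas phase, in electronic energy, above the separated molecules. The step as a whole has a reaction energy of -47.1 kcal/mol at B3LYP-D3(BJ)/def2-SVP in the gas phase, in electronic energy, between the separate, relaxed molecules of the two sides.

The geometries stay put from here on, and only the level changes. I take the three levels whose names open like the reference's, one basis set after another.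

The group opens with a barrier of 12.8 kcal/mol at B3LYP/6-31G(d)//B3LYP-D3(BJ)/def2-SVP in the gas phase, in electronic energy, above the separated molecules. The whole step there shows a reaction energy of -43.5 kcal/mol at B3LYP/6-31G(d)//B3LYP-D3(BJ)/def2-SVP in the gas phase, in electronic energy, between the separate, relaxed molecules of the two sides. How far is that barrier from the reference? With B3LYP-D3(BJ)/def2-SVP as the reference, B3LYP/6-31G(d)//B3LYP-D3(BJ)/def2-SVP gives a barrier, counted from the separated molecules, that is 7.1 kcal/mol higher, in electronic energy in the gas phase.

Keeping that basis set, the next level carries the dispersion term in its name, and the calculation arrives at a barrier of 3.2 kcal/mol at B3LYP-D3(BJ)/6-31G(d)//B3LYP-D3(BJ)/def2-SVP in the gas phase, in electronic energy, above the separated molecules. Its whole step has a reaction energy of -52.5 kcal/mol at B3LYP-D3(BJ)/6-31G(d)//B3LYP-D3(BJ)/def2-SVP in the gas phase, in electronic energy, between the separate, relaxed molecules of the two sides. And the distance from the reference this time? With B3LYP-D3(BJ)/def2-SVP as the reference, B3LYP-D3(BJ)/6-31G(d)//B3LYP-D3(BJ)/def2-SVP gives a barrier, counted from the separated molecules, that is 2.5 kcal/mol lower, in electronic energy in the gas phase.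

The third basis set of the group yields a barrier of 7.9 kcal/mol at B3LYP-D3(BJ)/def2-TZVP//B3LYP-D3(BJ)/def2-SVP in the gas phase, in electronic energy, above the separated molecules. For the whole step I note a reaction energy of -43.4 kcal/mol at B3LYP-D3(BJ)/def2-TZVP//B3LYP-D3(BJ)/def2-SVP in the gas phase, in electronic energy, between the separate, relaxed molecules of the two sides. Same question again for the barrier. With B3LYP-D3(BJ)/def2-SVP as the reference, B3LYP-D3(BJ)/def2-TZVP//B3LYP-D3(BJ)/def2-SVP gives a barrier, counted from the separated molecules, that is 2.2 kcal/mol higher, in electronic energy in the gas phase.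

That leaves two levels with other names. The next one, on the basis set of the reference, stands at a barrier of 6.5 kcal/mol at PBE0-D3(BJ)/def2-SVP//B3LYP-D3(BJ)/def2-SVP in the gas phase, in electronic energy, above the separated molecules. The step as a whole comes out with a reaction energy of -53.3 kcal/mol at PBE0-D3(BJ)/def2-SVP//B3LYP-D3(BJ)/def2-SVP in the gas phase, in electronic energy, between the separate, relaxed molecules of the two sides. Where does this barrier stand against the reference? With B3LYP-D3(BJ)/def2-SVP as the reference, PBE0-D3(BJ)/def2-SVP//B3LYP-D3(BJ)/def2-SVP moves the barrier, counted from the separated molecules, by no more than 0.8 kcal/mol, in electronic energy in the gas phase: the two values count as about the same.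

The final level on my list has a barrier of 14.2 kcal/mol at M06-2X/def2-TZVP//B3LYP-D3(BJ)/def2-SVP in the gas phase, in electronic energy, above the separated molecules. Its whole step carries a reaction energy of -50.4 kcal/mol at M06-2X/def2-TZVP//B3LYP-D3(BJ)/def2-SVP in the gas phase, in electronic energy, between the separate, relaxed molecules of the two sides. One last check against the reference. With B3LYP-D3(BJ)/def2-SVP as the reference, M06-2X/def2-TZVP//B3LYP-D3(BJ)/def2-SVP gives a barrier, counted from the separated molecules, that is 8.5 kcal/mol higher, in electronic energy in the gas phase.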